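Drawn as `C[Si](C)(C)[C@H:8]1[C:4](=O)[CH:3]=[C:5]1C(F)(F)F>>C[Si](C)(C)/[CH:8]=[C:5](/C(F)(F)F)[CH:3]=[C:4]=O`, the step has one bond to break, C4-C8, and none to make. Around that break the drawing also rewrites three neighbouring bonds: C4-C3 rises to a double bond, C5-C8 rises to a double bond, and C3-C5 drops to a single bond. The four-membered ring of the reactant opens, and the product is an open chain with a ketene end.

The phenoxy member, `O=[C:4]1[CH:3]=[C:5](C(F)(F)F)[C@H:8]1Oc1ccccc1>>O=[C:4]=[CH:3]/[C:5](C(F)(F)F)=[CH:8]\Oc1ccccc1`, carries the same labelled atoms. The one change lies in the group on C8: trimethylsilyl in one member, phenoxy in the other. C8 is itself an atom that loses a bond in this step, and the varied group is attached directly to one end of C4-C8. The trifluoromethyl group on C5 is common to both members.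

Several things are open. How high is the barrier in each member? What share of its change has C4-C8 made at each transition state? Where does each step end in energy?

For the energies that answer these questions, unless something else is named, an energy here is an electronic energy at ωB97M-V/def2-TZVP on geometries from B3LYP-D3(BJ)/def2-SVP in the gas phase, and a barrier is counted from the minimum at the reactant end of the path. On the barrier itself, going from the trimethylsilyl member to the phenoxy member raises the barrier in electronic energy above the minimum at the reactant end of the path at ωB97M-V/def2-TZVP//B3LYP-D3(BJ)/def2-SVP in the gas phase by 10.4 kcal/mol, from 24.9 kcal/mol to 35.3 kcal/mol.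

Now the transition states, with the breaking bond C4-C8 as the bond to inspect in each. Here the bond orders are of Wiberg's kind, in the IAO basis, at B3LYP-D3(BJ)/def2-SVP. The share of its change in bond order that C4-C8 has made at the transition state of the trimethylsilyl member, 59%, and that at the transition state of the phenoxy member, 57%, are about the same. On the place of the saddle point along the path, the transition state is central in both members.

The other end of the path remains: what does each step come to once the ketene has formed? The reaction energy in electronic energy between the minima at the two ends of the path at ωB97M-V/def2-TZVP//B3LYP-D3(BJ)/def2-SVP in the gas phase for the phenoxy member, -10.1 kcal/mol, is lower than that for the trimethylsilyl member, -1.5 kcal/mol.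

A second pair of barriers remains to be set beside the first. The trimethylsilyl member has a barrier for the trimethylsilyl member of 22.8 kcal/mol in electronic energy above the minimum at the reactant end of the path at B3LYP-D3(BJ)/def2-SVP in the gas phase. The phenoxy member has a barrier for the phenoxy member of 32.0 kcal/mol in electronic energy above the minimum at the reactant end of the path at B3LYP-D3(BJ)/def2-SVP in the gas phase.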